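Let us start with what the forecaster had on the board and what it lacked. It had the two drawn structures, the list of bonds that change, the method and the medium. It had no energy, no length and no bond order from any calculation.

The reactant is `C[C@@H:9]([C:3](O)=[O:5])[NH:7]N` and the product is `C[C@H:9]1[O:5][C@@:3]1(O)[NH:7]N`. We can read the change straight off the drawings. C9 carries a methyl group, the hydrazino nitrogen N7 and the carboxyl carbon C3. In the product N7 sits on C3, and O5 bridges C3 and C9 in a ring of three atoms. That means C9-N7 breaks, N7-C3 forms, C9-O5 forms, and C3-O5 drops to a single bond. The reacting atoms N7, C3, O5 and C9 form a ring of four atoms at the saddle point.

Now the reasoning from the structures alone. The forecaster pictured the nitrogen passing from one carbon to its neighbour while the oxygen bends over to close the small ring. It reasoned that a carbonyl group and an ordinary carbon-nitrogen bond would be traded for a three-membered ring with a carbon bearing both hydroxyl and hydrazino groups. The product should then lie high above the reactant, and the transition state was expected to look like the product. The forecaster inferred that the forming bonds should already be fairly short there. It thought the oxygen would be somewhat closer to its new partner than the nitrogen to its own. For the barrier, the forecaster saw no real help from the methyl or the hydroxyl group, and it judged the hydrazino nitrogen a poor migrating group. A climb well beyond that of a rotation or a proton transfer was expected.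

We turn to the geometry of the saddle point, taking the migrating nitrogen to begin with. The optimised structure has N7-C3 measuring 1.50 Å at the transition state, set against N7-C3 measuring 1.43 Å at the product end of the path. On this distance, the blind forecast of 1.95 Å for N7-C3 at the transition state was 0.45 Å too long. The ring-closing contact comes next: we find C9-O5 measuring 2.22 Å, while the closed ring has C9-O5 measuring 1.46 Å at the product end of the path. The blind forecast of 1.80 Å for C9-O5 at the transition state was 0.42 Å too short. The departing bond completes the picture, with C9-N7 measuring 2.31 Å against C9-N7 measuring 1.47 Å at the reactant end of the path.

How far has each bond come in electronic terms? A word on definitions: bond orders are Wiberg bond orders in the IAO basis and charges are IAO charges, at B3LYP-D3(BJ)/def2-SVP. At the saddle point N7-C3 stands at 81% of its change in bond order at the transition state, and C9-O5 stands at 33% of its change in bond order. For the breaking bond, C9-N7 stands at 73% of its change in bond order. Across the set, on average the three forming and breaking bonds stand at 62% of their change in bond order. Where that places the saddle point along the path: the blind forecast that the transition state would be late holds: the saddle point is late. The motion across the top has a single imaginary frequency of 452i cm-1, and in it C9-O5 makes up 55% of the stretching of the three forming and breaking bonds in the imaginary mode.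

That leaves the energies, and we fix the convention before writing any on the board: the level is ωB97M-V/def2-TZVP//B3LYP-D3(BJ)/def2-SVP in the gas phase and the energies are given in electronic energy, unless something else is named; a barrier is counted from the minimum at the reactant end of the path. The two minima are separated by a reaction energy in electronic energy between the minima at the two ends of the path at ωB97M-V/def2-TZVP//B3LYP-D3(BJ)/def2-SVP in the gas phase that comes to 34.7 kcal/mol. The climb itself comes out as a barrier in electronic energy above the minimum at the reactant end of the path at ωB97M-V/def2-TZVP//B3LYP-D3(BJ)/def2-SVP in the gas phase that comes to 81.9 kcal/mol. Regarding that height, the blind forecast of 62.0 kcal/mol for the barrier in electronic energy above the minimum at the reactant end of the path at ωB97M-V/def2-TZVP//B3LYP-D3(BJ)/def2-SVP in the gas phase was 19.9 kcal/mol too low.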